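How high is the barrier of this step, and how far does that number differ from one level of theory to another?

Let us begin with the ring of atoms in which the bonds change, and with the drawing that holds it: `C[N-:8][N+:6]#[C:1]C(F)(F)F.CC(=O)N(C)C[C:9]#[CH:4]>>CC(=O)N(C)C[c:9]1[c:1](C(F)(F)F)[n:6][n:8](C)[cH:4]1`. At the saddle point the reacting atoms C1, N6, N8, C4 and C9 form a ring of five atoms. Now read the two molecules one at a time. In `C[N-:8][N+:6]#[C:1]C(F)(F)F` a methyl group stands on N8, which carries the negative charge; N6 carries the positive charge and is joined to C1 by a triple bond, and C1 bears the trifluoromethyl group. In `[CH:4]#[C:9]CN(C)C(C)=O` C9 and C4 are joined by a triple bond; C4 is the terminal carbon with its hydrogen, and C9 carries the methylene group that leads to the amide nitrogen. Two bonds form: C1-C9 and N8-C4. Each end of the chain of C1, N6 and N8 thus meets one carbon of the alkyne. The product `CC(=O)N(C)C[c:9]1[cH:4][n:8](C)[n:6][c:1]1C(F)(F)F` carries the trifluoromethyl group on C1, the methylene group on C9, the methyl group on N8 and a hydrogen on C4, and N6 stands between C1 and N8.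

As drawn, from left to right, this step is a 1,3-dipolar cycloaddition of a nitrile imine to an alkyne.

The geometries come from one level: the saddle point and the minima on both sides were optimised at B3LYP-D3(BJ)/def2-SVP. Every other level in this answer is a single point on those geometries. Two questions are open, then. What does going to each of the other levels do to the barrier? And what number does each level give for the barrier and for the reaction energy?

The setting, unless another is named: electronic energy, B3LYP-D3(BJ)/def2-SVP, the gas phase, with a barrier measured from the separated molecules.

Take the shifts one level at a time. Going from B3LYP-D3(BJ)/def2-SVP to B3LYP/6-31G(d)//B3LYP-D3(BJ)/def2-SVP, in electronic energy in the gas phase, raises the barrier, counted from the separated molecules, by 5.2 kcal/mol. Turning to the next single point, going from B3LYP-D3(BJ)/def2-SVP to M06-2X/6-311+G(d,p)//B3LYP-D3(BJ)/def2-SVP, in electronic energy in the gas phase, raises the barrier, counted from the separated molecules, by 4.6 kcal/mol. For the third, going from B3LYP-D3(BJ)/def2-SVP to ωB97M-V/def2-TZVP//B3LYP-D3(BJ)/def2-SVP, in electronic energy in the gas phase, raises the barrier, counted from the separated molecules, by 4.8 kcal/mol. And for the fourth, going from B3LYP-D3(BJ)/def2-SVP to ωB97X-D/def2-TZVP//B3LYP-D3(BJ)/def2-SVP, in electronic energy in the gas phase, raises the barrier, counted from the separated molecules, by 6.4 kcal/mol.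

With the shifts told, look at the height of the saddle point itself: on the geometries optimised at B3LYP-D3(BJ)/def2-SVP, the saddle point's and those of the minima on both sides, the barrier in electronic energy above the separated molecules in the gas phase comes to 2.0 kcal/mol at B3LYP-D3(BJ)/def2-SVP, 7.2 kcal/mol at B3LYP/6-31G(d), 6.6 kcal/mol at M06-2X/6-311+G(d,p), 6.8 kcal/mol at ωB97M-V/def2-TZVP and 8.4 kcal/mol at ωB97X-D/def2-TZVP.

Now the energy between the two ends of the step. The calculation starts from a reaction energy of -121.2 kcal/mol at B3LYP-D3(BJ)/def2-SVP in the gas phase, in electronic energy, between the separate, relaxed molecules of the two sides. Next comes a reaction energy of -113.8 kcal/mol at B3LYP/6-31G(d)//B3LYP-D3(BJ)/def2-SVP in the gas phase, in electronic energy, between the separate, relaxed molecules of the two sides, and beside it stands a reaction energy of -120.7 kcal/mol at M06-2X/6-311+G(d,p)//B3LYP-D3(BJ)/def2-SVP in the gas phase, in electronic energy, between the separate, relaxed molecules of the two sides. The remaining two entries are a reaction energy of -121.3 kcal/mol at ωB97M-V/def2-TZVP//B3LYP-D3(BJ)/def2-SVP in the gas phase, in electronic energy, between the separate, relaxed molecules of the two sides and a reaction energy of -119.8 kcal/mol at ωB97X-D/def2-TZVP//B3LYP-D3(BJ)/def2-SVP in the gas phase, in electronic energy, between the separate, relaxed molecules of the two sides.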